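Student: In `C/[N:2]=[CH:5]/[N:9]=[C:4](N)N>>C[N:2]1[C:4](N)(N)[N:9]=[CH:5]1`, which bonds have to be made and broken, and what should I allow for on the barrier of a next step like it?

Tutor: The one bond to make is C4-N2, which joins the two ends of the chain. Of the three other bonds that change, C4-N9 drops to a single bond, C5-N2 drops to a single bond, and C5-N9 rises to a double bond. A class means here the same pattern of bonds that form, break or change their order, between the same elements; its members are steps of two public data sets, computed anew.

Now look at what sits on each of these atoms. The reactant, `C/[N:2]=[CH:5]/[N:9]=[C:4](N)N`, is a neutral open chain with two double bonds. N2 is doubly bonded to C5, C5 is singly bonded to N9, and N9 is doubly bonded to C4. Along that chain the reacting atoms alternate: nitrogen N2, carbon C5, nitrogen N9, carbon C4. N2 carries a methyl group and C5 carries one hydrogen. N9 has its two chain neighbours and nothing else. C4 carries two amino groups, and with N9 that gives it three nitrogen neighbours.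

The step takes one molecule to one molecule, with the same atoms on both sides. No hydrogen moves, and the bonds to the methyl group and the two amino groups stay as drawn. At the saddle point the reacting atoms form a ring of four atoms.

The product, `C[N:2]1[CH:5]=[N:9][C:4]1(N)N`, is a neutral four-membered ring of N2, C4, N9 and C5. In it C4 has four neighbours, the two amino nitrogens and the two ring nitrogens, and N2 has three, the methyl carbon and two ring carbons.

Counted from the minimum at the reactant end of the path: electronic energies, gas phase, geometries from B3LYP-D3(BJ)/def2-SVP throughout. Between B3LYP/def2-SVP and B3LYP-D3(BJ)/def2-SVP this step's barrier moves by -0.5 kcal/mol: from 44.4 kcal/mol to 43.9 kcal/mol. Its class, 33 steps computed alike, has a median of -0.2 kcal/mol for that change, with eight of ten from -0.5 kcal/mol to +0.1 kcal/mol: this step lies at the lower edge of that span. The class's median move, -0.2 kcal/mol, is small: what counts on a next step of this class computed alike is the allowance: the barrier at B3LYP/def2-SVP with the median added came within 0.3 kcal/mol of the barrier at B3LYP-D3(BJ)/def2-SVP in eight of ten or more of these steps. On this step itself 44.4 kcal/mol with the median added gives 44.2 kcal/mol, 0.3 kcal/mol from the 43.9 kcal/mol at B3LYP-D3(BJ)/def2-SVP: within that allowance; with nothing added the two barriers lie 0.5 kcal/mol apart; this step is one of the 33 steps counted.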